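The ring of atoms in which the bonds change can be read from the reaction as drawn: `C[C:2](C)=[S+:4][O-:8].COC(=O)[C:1](OC(C)=O)=[CH2:6]>>COC(=O)[C@:1]1(OC(C)=O)[O:8][S:4][C:2](C)(C)[CH2:6]1`. At the saddle point the reacting atoms form a ring of five, C2, S4, O8, C1 and C6, and the shape of this transition state is endo, with the carbonyl group of the methyl ester s-cis to the reacting C6-C1 double bond. As drawn, from left to right, this step is a 1,3-dipolar cycloaddition of a sulfine (a thiocarbonyl oxide) to an alkene.

What has to change on the way across? The sulfine `C[C:2](C)=[S+:4][O-:8]` has S4 between C2 and O8, with a formal positive charge on S4 and a formal negative charge on O8, and C2 carries two methyl groups. The alkene `[CH2:6]=[C:1](OC(C)=O)C(=O)OC` has a methylene end at C6, while C1 bears the methyl ester group and the acetoxy group. Two new bonds form: C2-C6 and O8-C1. C2-S4 drops to a single bond, and C6-C1 drops to a single bond. In the drawn product S4 stays bonded to O8 and both formal charges are gone.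

On which structures do the energies rest? The saddle point and the minima on both sides were optimised at B3LYP-D3(BJ)/def2-SVP, and every other level is a single point on those geometries. What remains open is how high the barrier stands at each level, and how far each level lies from the level of the geometries.

How high is the barrier at the level of the geometries? What follows is electronic energy at B3LYP-D3(BJ)/def2-SVP in the gas phase wherever nothing else is named, with each barrier counted from the separated molecules. The step faces a barrier in electronic energy above the separated molecules at B3LYP-D3(BJ)/def2-SVP in the gas phase that comes to 5.9 kcal/mol.

What do the other levels give for this saddle point? Begin with the two levels that share a basis set, then turn to the remaining one. For the first of them the calculation returns a barrier in electronic energy above the separated molecules at B3LYP/6-31G(d)//B3LYP-D3(BJ)/def2-SVP in the gas phase that comes to 16.9 kcal/mol. The second has a barrier in electronic energy above the separated molecules at B3LYP-D3(BJ)/6-31G(d)//B3LYP-D3(BJ)/def2-SVP in the gas phase that comes to 6.1 kcal/mol. The remaining level, with another functional and another basis set, yields a barrier in electronic energy above the separated molecules at M06-2X/def2-TZVP//B3LYP-D3(BJ)/def2-SVP in the gas phase that comes to 18.4 kcal/mol.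

What of the reaction energy, taken between the two sides of the drawn equation? The level of the geometries gives a -41.1 kcal/mol reaction energy in electronic energy between the separate, relaxed molecules of the two sides at B3LYP-D3(BJ)/def2-SVP in the gas phase. The first single point has a -30.8 kcal/mol reaction energy in electronic energy between the separate, relaxed molecules of the two sides at B3LYP/6-31G(d)//B3LYP-D3(BJ)/def2-SVP in the gas phase. The second has a -40.1 kcal/mol reaction energy in electronic energy between the separate, relaxed molecules of the two sides at B3LYP-D3(BJ)/6-31G(d)//B3LYP-D3(BJ)/def2-SVP in the gas phase. The third has a -33.6 kcal/mol reaction energy in electronic energy between the separate, relaxed molecules of the two sides at M06-2X/def2-TZVP//B3LYP-D3(BJ)/def2-SVP in the gas phase.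

How far does each barrier stand from the one at the level of the geometries, taken in the same sequence? Going from B3LYP-D3(BJ)/def2-SVP to B3LYP/6-31G(d)//B3LYP-D3(BJ)/def2-SVP, in electronic energy in the gas phase, raises the barrier, counted from the separated molecules, by 11.0 kcal/mol. Next, going from B3LYP-D3(BJ)/def2-SVP to B3LYP-D3(BJ)/6-31G(d)//B3LYP-D3(BJ)/def2-SVP, in electronic energy in the gas phase, moves the barrier, counted from the separated molecules, by 0.2 kcal/mol, which counts as about the same. Finally, going from B3LYP-D3(BJ)/def2-SVP to M06-2X/def2-TZVP//B3LYP-D3(BJ)/def2-SVP, in electronic energy in the gas phase, raises the barrier, counted from the separated molecules, by 12.5 kcal/mol.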